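`N#C/[CH:4]=[CH:9]/[CH:1]=[CH2:2].C[N:3]=[O:8]`

Which bonds have to be made and broken? Look for C4-N3 and C2-O8 in the reaction as drawn: `N#C/[CH:4]=[CH:9]/[CH:1]=[CH2:2].C[N:3]=[O:8]>>C[N:3]1[C@H:4](C#N)[CH:9]=[CH:1][CH2:2][O:8]1`. The step drawn here, read from left to right, is a hetero-Diels-Alder reaction of a diene with a heterodienophile.

So what are you looking at on the left? The diene is a chain of four carbons, C2, C1, C9 and C4, with double bonds C1-C2 and C4-C9 and a single bond C9-C1 between them. Its one substituent is a cyano group on C4, and that group stands trans to C1 across C4-C9. C2 is a bare methylene end, and C1 and C9 each carry one hydrogen. The partner is nitrosomethane: a methyl group on N3, and N3 double-bonded to a terminal O8.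

Which end of the diene meets which end of the nitroso unit? As drawn, the cyano-bearing carbon C4 takes nitrogen: C4-N3 forms. The methylene end C2 takes oxygen: C2-O8 forms. Does anything break outright? No bond comes apart in this drawing: two bonds form, and the other changes are changes of order. N3-O8 drops to a single bond. C4-C9 and C1-C2 each drop to a single bond, and C9-C1 rises to a double bond.

What do you have on the right? A new ring runs N3, C4, C9, C1, C2, O8 and back to N3, with its one carbon-carbon double bond at C9-C1. N3 now bears the methyl group, C4 and O8. C4 is now a stereocentre, holding the cyano group, one hydrogen, N3 and C9, and the product is drawn as a single configuration of it.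

The geometries come from B3LYP-D3(BJ)/def2-SVP; the barriers, electronic energies in the gas phase, count from the separated molecules. This step's barrier is 15.9 kcal/mol at M06-2X/def2-TZVP and 16.6 kcal/mol at ωB97M-V/def2-TZVP: it moves by +0.7 kcal/mol. That move has a median of -0.2 kcal/mol in its class (638 steps computed alike) and runs from -1.2 kcal/mol to +0.8 kcal/mol in eight of ten: this step lies inside that span. The class's median move, -0.2 kcal/mol, is small: what counts on a next step of this class computed alike is the allowance: the barrier at M06-2X/def2-TZVP with the median added came within 1.0 kcal/mol of the barrier at ωB97M-V/def2-TZVP in eight of ten or more of these steps. For this step the sum is 15.7 kcal/mol and the barrier at ωB97M-V/def2-TZVP 16.6 kcal/mol: 0.9 kcal/mol apart, within the allowance.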